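Put the two dienes side by side: `[CH2:7]=[CH:8][C:5](=[CH2:9])Br` carries a bromine on C5, and `C=CC(=C)S(C)(=O)=O` carries a methylsulfonyl group on that same carbon. Nothing else differs between the two reactions. What is the other partner? In both it is the aldehyde `CCCC=O`. Here is the bromo member as drawn, with labels on the reacting atoms: `Br[C:5]([CH:8]=[CH2:7])=[CH2:9].CCC[CH:1]=[O:2]>>CCC[C@H:1]1[CH2:9][C:5](Br)=[CH:8][CH2:7][O:2]1`.

Read those labels with care. C1 is the carbonyl carbon and O2 its oxygen. C9 and C7 are the two methylene ends of the diene, C5 and C8 its two inner carbons. Two bonds form, C9-C1 and C7-O2, and a ring of six atoms closes. C1-O2 drops to a single bond, as do C9-C5 and C8-C7, while C5-C8 rises to a double bond.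

Where, then, does the change sit? On C5, an atom that forms no new bond of its own. C5 stands right next to C9, one end of C9-C1, and two bonds away from C7, one end of C7-O2. That leaves you three open questions. How high is the barrier in each member? What happens at C9-C1, beside the change? And what happens at C7-O2, at the other end of the diene?

Take the barrier. Here the level is ωB97M-V/def2-TZVP//B3LYP-D3(BJ)/def2-SVP in the gas phase, energies are told in electronic energy and a barrier is measured from the separated molecules, save where something else is named. In the calculation, going from the bromo member to the methylsulfonyl member lowers the barrier in electronic energy above the separated molecules at ωB97M-V/def2-TZVP//B3LYP-D3(BJ)/def2-SVP in the gas phase by 1.8 kcal/mol, from 25.6 kcal/mol to 23.8 kcal/mol.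

Now look at each transition state. Each has a ring of six reacting atoms and is endo, with propyl as the reference group. To follow the bonds you need one convention: bond orders are Wiberg bond orders in the IAO basis, at B3LYP-D3(BJ)/def2-SVP.

How does C9-C1, the forming bond beside the change, compare between the two members? The two members are about the same in the mean share of their change in bond order that the two forming bonds have made and the share of its change in bond order that C9-C1 has made, all at the transition state. And at the other end of the diene, what about C7-O2? The share of its change in bond order that C7-O2 has made at the transition state of the bromo member, 36%, is smaller than that at the transition state of the methylsulfonyl member, 44%. Within the methylsulfonyl member, which of the two new bonds has come further? C7-O2 and C9-C1 are about equally far along at the transition state of the methylsulfonyl member.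

How evenly do the bonds change across the pair? The synchronicity at the transition state of the bromo member, 0.86, is smaller than that at the transition state of the methylsulfonyl member, 0.99. Where along the path does each saddle point stand? The transition state is central in both members. And where does the step end? The reaction energy in electronic energy between the separate, relaxed molecules of the two sides at ωB97M-V/def2-TZVP//B3LYP-D3(BJ)/def2-SVP in the gas phase for the bromo member, -28.5 kcal/mol, is higher than that for the methylsulfonyl member, -29.8 kcal/mol.

Last, you can set beside those barriers the values from the geometry's own level, where the barrier in electronic energy above the separated molecules at B3LYP-D3(BJ)/def2-SVP in the gas phase for the methylsulfonyl member, 16.3 kcal/mol, is lower than that for the bromo member, 20.4 kcal/mol.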